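Read from `COc1cccc(-c2ccc[n:2][c:8]2[N:5]=[N+:1]=[N-:6])c1>>COc1cccc(-c2ccc[n:2]3[c:8]2[n:5][n:1][n:6]3)c1`, the bond to be made is N2-N6, and no bond has to be broken outright. The step drawn here, read from left to right, is an azide-tetrazole ring closure. The reactant is a pyridine ring with two substituents on neighbouring carbons. C8, the ring carbon bonded to the ring nitrogen N2, carries the azide group through N5. The azide group is a chain of three nitrogen atoms, N5, N1 and N6, drawn with two double bonds, a formal positive charge on the middle atom N1 and a formal negative charge on the end atom N6. The other ring neighbour of C8 is a carbon that bears a phenyl ring, and that phenyl ring has a methoxy group meta to the bond between the two rings. N2 carries no substituent in the reactant: its two neighbours are C8 and a ring carbon that bears hydrogen. N6 has N1 as its one neighbour. The two atoms to be joined thus stand at the ends of one unbroken run of bonded atoms: N2, C8, N5, N1, N6. The new bond N2-N6 closes that run into a ring. The reactant has two six-membered rings, and the product has three rings: those two and a new five-membered ring, fused to the pyridine ring. Its members are N2, C8, N5, N1 and N6. C8-N5, a single bond as drawn in the reactant, gains double-bond character. N1-N6, drawn as a double bond in the azide group, stands in the product as a bond of the new ring. N2 has three neighbours in the product, at the fusion of the two rings, and the product is drawn with no formal charges. No atom is gained or lost, and no hydrogen moves. The methoxyphenyl group stays on the ring carbon next to C8, and none of its atoms takes part in the bonds that change. Energies are electronic, at B3LYP-D3(BJ)/def2-SVP in the gas phase, counted from the minimum at the reactant end of the path; how far a bond has come means the share made of its change in Wiberg bond order between the path's two ends. 19.1 kcal/mol up to the saddle point, -2.4 kcal/mol from end to end of the path. The saddle point in numbers: N2-N6 2.03 Å (bond order 0.40). The forming bond has come 33% of its way at the saddle point; the 382 steps of its class computed alike show a median of 36%, eight of ten between 23% and 39%: this step lies inside that span. Cut in two at their median reaction energy, +0.9 kcal/mol, these steps part so: the half with the lower reaction energies has its saddle points at a median of 25%, the other half at 38%: in this class the bonds have come less far at the saddle points of the steps with the lower reaction energies; this step is of the half with the lower reaction energies. Three classes, computed alike and ordered by their median reaction energies, each with that median and, behind it, the median of how far the bonds have come at its saddle points: 118 steps of the kind a 1,3-dipolar cycloaddition of a nitrile oxide to an alkyne: -76.2 kcal/mol, 18%; 342 steps of the kind a [2+2] cycloaddition of a ketene with a carbonyl compound to a beta-lactone: -30.7 kcal/mol, 34%; this step's own class, 382 steps: +0.9 kcal/mol, 36%. On a next step of this step's class allow for 13 points to either side of the class's median: eight of ten or more of its steps lie within that; less far the lower that next step's reaction energy. At the more reliable ωB97M-V/def2-TZVP the median reaction energy for this step's class would be about -5 kcal/mol in place of +0.9 kcal/mol, so over half of the steps counted for it are downhill, not uphill.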